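The reactant `C[CH2:7]C[C@H:6](C)[O:3]N` is a pentane chain that carries an aminooxy group. C6 bears a methyl group, one hydrogen and the oxygen O3, and O3 in turn bears an amino group. One methylene group separates C6 from C7. C7 is itself a methylene carbon with a methyl group on its other side, and H7 is one of its two hydrogens. Nothing but alkyl carbon and hydrogen is attached to C7.

Which bonds must change? The products are the dimethylcyclopropane `C[C@@H:7]1C[C@@H:6]1C` and hydroxylamine, `N[OH:3]`. C6-O3 breaks and C7-H7 breaks. C6-C7 forms, which closes the three-membered carbon ring, and O3-H7 forms, which puts the hydrogen on the departing oxygen. At the transition state the reacting atoms C6, C7, H7 and O3 make up a ring of four atoms.

What would one expect from the drawing alone? The forecaster judged a four-atom ring to be a poor arrangement for passing a hydrogen across. It reasoned that C7 has no substituent to assist the removal of H7. The forecaster thought that the nitrogen on O3 would make the oxygen somewhat readier to leave than that of a plain hydroxyl group. Cleaving two ordinary bonds while a small ring closes should still be costly, and the forecaster expected no pull from the product side to ease it. On the sequence, the forecaster reasoned that the aminooxy group would be the more willing partner to go. Its departure was expected to build positive character at C6, which should then invite the move of H7 toward O3 along with ring closure. The forecaster pictured a path in two stages around one transition state, and it expected that state to lie near the middle.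

Before the path is followed, two conventions are needed: the charges are IAO charges and the bond orders are of Wiberg's kind, in the IAO basis. For the energies, the level is B3LYP-D3(BJ)/def2-SVP in the gas phase and the energies are given in electronic energy, unless something else is named; a barrier is counted from the minimum at the reactant end of the path.

Where do the four contacts stand in the opening part of the path? The carbon-oxygen distance and the distance from the oxygen to the hydrogen are the ones to look at: at 25% of the stretch of the path in which the bonds change the electronic energy at B3LYP-D3(BJ)/def2-SVP in the gas phase is 46.0 kcal/mol above the minimum at the reactant end of the path, with C6-C7 at 2.53 Å (bond order 0.01), O3-H7 at 2.13 Å (0.02), C7-H7 at 1.09 Å (0.92), C6-O3 at 2.30 Å (0.50).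

Do the bonds change one after the other? On the sequence, the blind forecast that C6-O3 would change before O3-H7 along the path holds: along the path C6-O3 changes before O3-H7. For the two bonds to the hydrogen, along the path C7-H7 and O3-H7 change together. For the ring-closing bond, along the path C6-C7 lags behind C6-O3.

What does that say about the course of the whole path? The blind forecast that the path would run in two stages holds: the path runs in two stages through a single transition state, with no minimum between them.

Where does the top of the path lie? In the calculation, the transition state comes at 68% of the stretch of the path in which the bonds change. Judged by the bonds themselves, the blind forecast that the transition state would be central holds: judged by how far the bond changes have come, the transition state is central.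

How high is that top? The calculation finds an 84.0 kcal/mol barrier in electronic energy above the minimum at the reactant end of the path at B3LYP-D3(BJ)/def2-SVP in the gas phase. A single-point energy on the same geometries yields an 89.9 kcal/mol barrier in electronic energy above the minimum at the reactant end of the path at ωB97M-V/def2-TZVP//B3LYP-D3(BJ)/def2-SVP in the gas phase. Against the path's own value, the blind forecast of 70.0 kcal/mol for the barrier in electronic energy above the minimum at the reactant end of the path at B3LYP-D3(BJ)/def2-SVP in the gas phase was 14.0 kcal/mol too low.

What remains is the product end, where the thing to look at is the new ring bond and the hydrogen on oxygen: at 100% of the stretch of the path in which the bonds change the electronic energy at B3LYP-D3(BJ)/def2-SVP in the gas phase is 33.0 kcal/mol above the minimum at the reactant end of the path, with C6-C7 at 1.60 Å (bond order 0.89), O3-H7 at 0.97 Å (0.77), C7-H7 at 1.88 Å (0.05), C6-O3 at 2.69 Å (0.02).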